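`Br[C:6]([CH:8]=[CH2:9])=[CH2:3].O=C1OCC[C:5]1=[CH2:7]`

Let me read the structures. One partner is `[CH2:7]=[C:5]1CCOC1=O`, a lactone, a ring of five atoms. C5 sits in that ring next to the carbonyl carbon of the ester group. C5 also carries the methylene end C7 through a double bond. The other partner has four carbons in a row: C3, C6, C8, C9. Double bonds join C3 to C6 and C8 to C9, as in the bromo member, `Br[C:6]([CH:8]=[CH2:9])=[CH2:3]`. C3 and C9 are methylene ends.

Now the bonds. C9-C5 forms. C3-C7 forms. C8-C6 rises to a double bond. C9-C8 drops to a single bond. C6-C3 drops to a single bond. C5-C7 drops to a single bond. The reacting atoms make a ring of six: C3, C6, C8, C9, C5, C7. In the product, `O=C1OCC[C@:5]12[CH2:9][CH:8]=[C:6](Br)[CH2:3][CH2:7]2`, C5 belongs to both rings.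

What differs? The group on C6, and nothing else. C6 stands between C3 and C8, and the group sits directly on it. I make two groups. The bromo, chloro and fluoro members put a halogen there; I have already seen the bromo diene, and the others are `C=CC(=C)Cl` and `C=CC(=C)F`. The methyl member puts a carbon there: `C=CC(=C)C`.

Before any number, what would one expect from these structures? The forecaster reasoned that the double bond of the lactone would be electron-poor. It reasoned that the ranking would depend on how each group tuned the electron richness of the diene. The forecaster expected that the methyl group would be a clean donor and would give the lowest barrier. It thought that a halogen would donate through its lone pairs and withdraw through the bonds. The forecaster expected that fluorine would pull hardest and would leave the highest barrier. It reasoned that chlorine and bromine would withdraw less. The forecaster expected that bromine would come just below chlorine, since bromine would be the least electronegative and the most polarizable.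

I need an energy scale now: unless something else is named, an energy here is an electronic energy at ωB97M-V/def2-TZVP on geometries from B3LYP-D3(BJ)/def2-SVP in the gas phase, and a barrier is counted from the separated molecules. Each member's transition state is the endo one; the exo paths are not compared here. Now the four barriers. The blind forecast that the barriers would rise in the order the methyl member, the bromo member, the chloro member and the fluoro member holds as far as the calculation tells them apart: in rising order of the barrier in electronic energy above the separated molecules at ωB97M-V/def2-TZVP//B3LYP-D3(BJ)/def2-SVP in the gas phase: the methyl member, 17.9 kcal/mol, and the bromo member, 18.0 kcal/mol, and the chloro member, 18.1 kcal/mol, about the same; the fluoro member, 19.2 kcal/mol. Overall I note a range of 1.3 kcal/mol between the lowest and the highest value of the barrier in electronic energy above the separated molecules at ωB97M-V/def2-TZVP//B3LYP-D3(BJ)/def2-SVP in the gas phase in the series.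

What else moves from member to member? I take one quantity at a time, and the reaction energy comes up next. In rising order of the reaction energy in electronic energy between the separate, relaxed molecules of the two sides at ωB97M-V/def2-TZVP//B3LYP-D3(BJ)/def2-SVP in the gas phase: the bromo member, -49.5 kcal/mol, and the chloro member, -49.4 kcal/mol, about the same; the fluoro member, -48.3 kcal/mol, and the methyl member, -48.2 kcal/mol, about the same.

Next I go inside the transition state. The charges are IAO charges and the bond orders are of Wiberg's kind, in the IAO basis, at B3LYP-D3(BJ)/def2-SVP. The transition state is early in all four members. Which of the two new bonds has moved on? At the transition state of the methyl member, C9-C5 is less advanced than C3-C7, and at the transition state of the bromo member, C9-C5 is less advanced than C3-C7. At the transition state of the chloro member, C9-C5 is less advanced than C3-C7, and at the transition state of the fluoro member, C9-C5 is less advanced than C3-C7.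

How far, in numbers? I begin with the methyl member: C9-C5 has made 24% of its change in bond order at the transition state of the methyl member, and C3-C7 has made 46% of its change in bond order. Turning to the fluoro member, C9-C5 has made 24% of its change in bond order at the transition state of the fluoro member, while C3-C7 has made 45% of its change in bond order. I check the bromo member too: C9-C5 has made 24% of its change in bond order at the transition state of the bromo member, and C3-C7 has made 45% of its change in bond order. The chloro member gives C9-C5 has made 24% of its change in bond order at the transition state of the chloro member, and C3-C7 has made 45% of its change in bond order.

Now the distance itself. The methyl member has C3-C7 measuring 2.07 Å at the transition state of the methyl member. Next to it stand C3-C7 measuring 2.08 Å at the transition state of the bromo member, C3-C7 measuring 2.08 Å at the transition state of the chloro member and C3-C7 measuring 2.08 Å at the transition state of the fluoro member.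

Charge is the next quantity. I look at the methylene end C3, the atom next to the carbon that bears the group. In rising order of the charge on C3 at the transition state: the fluoro member, -0.29 e; the chloro member, -0.26 e, and the bromo member, -0.25 e, and the methyl member, -0.25 e, about the same.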